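`CN(C)[C:1](/[CH:4]=[CH:7]\[CH:5]=[CH2:2])=[CH2:8]`

Let us put the bonds on the board. One bond forms, C2-C8, between two methylene ends. Around it the pattern of double and single bonds shifts. C2-C5 drops to a single bond, and so do C7-C4 and C1-C8. C5-C7 rises to a double bond, and so does C4-C1. That makes six bonds that change, and only one of them is new.

Now the structures. We start from the open chain `CN(C)[C:1](/[CH:4]=[CH:7]\[CH:5]=[CH2:2])=[CH2:8]`. C1 carries the dimethylamino group and the methylene end C8. From C1 the chain runs through C4, C7 and C5 out to the other methylene end, C2. In the middle sits the C7-C4 double bond, drawn with its two chain substituents on the same side. We end at `CN(C)[C:1]1=[CH:4][CH:7]=[CH:5][CH2:2][CH2:8]1`, a six-membered ring with two double bonds. The dimethylamino group still sits on C1, and C2 and C8 are now neighbouring saturated carbons.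

What do we want to know? How far apart are C2 and C8 along the way? How high does the energy go? Where on the path does the transition state lie? Does everything happen in one go, or is there a stop on the way?

We need two conventions before we read anything off the path. For the bonding, by bond order is meant the Wiberg bond order in the IAO basis, by charge the IAO charge. For the energies, barriers are counted from the minimum at the reactant end of the path; unless something else is named they are given in electronic energy, in the gas phase, at B3LYP-D3(BJ)/def2-SVP.

We walk from the reactant end. The thing to watch is the gap between the two methylene ends, and what the energy is there. The calculation finds that at 1% of the stretch of the path in which the bonds change the electronic energy at B3LYP-D3(BJ)/def2-SVP in the gas phase is 9.5 kcal/mol above the minimum at the reactant end of the path, with C2-C8 at 2.81 Å (bond order 0.07).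

Next we look for the top of the profile, with our eyes still on the same pair of atoms. Along the computed path, at 46% of that stretch the energy is 19.9 kcal/mol, with C2-C8 at 2.29 Å (bond order 0.40). This is also the answer to the question of place: the transition state lies at 46% of the stretch of the path in which the bonds change. The new bond itself gives us a mark to set beside that, as C2-C8 is half changed at 53% of that stretch. On the position of the saddle point, judged by how far the bond changes have come, the transition state is early.

What about a stop on the way? Here the path runs in one stage.

One look at the product side, again at C2 and C8: at 77% of the stretch of the path in which the bonds change the electronic energy at B3LYP-D3(BJ)/def2-SVP in the gas phase is 7.2 kcal/mol above the minimum at the reactant end of the path, with C2-C8 at 1.91 Å (bond order 0.84).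

That leaves the height of the climb as a single figure. On the path's own surface the ring closure has a 19.9 kcal/mol barrier in electronic energy above the minimum at the reactant end of the path at B3LYP-D3(BJ)/def2-SVP in the gas phase. With the energy taken again on the same geometries, the calculation yields a 24.6 kcal/mol barrier in electronic energy above the minimum at the reactant end of the path at ωB97M-V/def2-TZVP//B3LYP-D3(BJ)/def2-SVP in the gas phase.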